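How far along its path does the saddle point of this step lie, and where does that place it among steps of its own kind?

At the reactant end of the path, before any bond has started to change, there is a single molecule, a seven-membered ring that holds one sulfur and six carbons. As drawn, the step is `CC[C:6]1(CC)[CH:10]=[CH:9][CH:7]=[CH:5][CH2:2][S:3]1(=O)=O>>CC[C:6](CC)=[CH:10]/[CH:9]=[CH:7]\[CH:5]=[CH2:2].O=[S:3]=O`. As drawn, from left to right, this step is a cheletropic loss of sulfur dioxide from a 2,7-dihydrothiepine 1,1-dioxide to a hexa-1,3,5-triene whose middle double bond is cis along the chain.

Take the ring atom by atom, starting at sulfur. S3 carries two doubly bonded oxygens and is joined to two ring carbons, C6 and C2. C6 is a quaternary carbon: besides S3 and C10 it bears two ethyl groups. C2 is a methylene carbon, bonded to S3 and C5, and its other two substituents are hydrogens. Of the two carbons bound to sulfur, one carries two alkyl groups and the other none. Next to C6 stands C10, and next to C2 stands C5; these two and the carbons between them, C9 and C7, each bear one hydrogen. The ring holds two carbon-carbon double bonds, C10-C9 and C7-C5, joined by the single bond C9-C7.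

Two bonds break in this step, C6-S3 and C2-S3, and S3 leaves with its two oxygens as `O=S=O`. Each oxygen remains doubly bonded to sulfur, as drawn on both sides. The six carbons remain as an open chain, `[CH2:2]=[CH:5]/[CH:7]=[CH:9]\[CH:10]=[C:6](CC)CC`. Along that chain C6-C10 rises to a double bond, C9-C7 rises to a double bond and C5-C2 rises to a double bond, while C10-C9 drops to a single bond and C7-C5 drops to a single bond. The two ethyl groups stay on C6, which becomes one end of the triene, and C2 becomes the terminal methylene at the other end. Neither ethyl group takes part in any drawn bond change.

A path runs from the saddle point down to both of these ends. How far have C6-S3 and C2-S3 come at that saddle point?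

At B3LYP-D3(BJ)/def2-SVP in the gas phase: electronic energies, counted from the minimum at the reactant end of the path; a bond's progress is the share made of its change in Wiberg bond order between the path's two ends. The step has a barrier of 16.3 kcal/mol and a reaction energy of +7.1 kcal/mol. At the saddle point C6-S3 measures 2.36 Å (bond order 0.28) and C2-S3 measures 2.36 Å (bond order 0.29). 62%: so far, on the mean, the two breaking bonds have come at the saddle point; over 106 steps of the class, computed alike, the median is 64%, and the middle eight tenths run from 59% to 67%: this step lies inside that span. Of these steps the half with a reaction energy of +12.3 kcal/mol or under has its saddle points at a median of 63%, the other half at 65%: 2 points apart, the less uphill half the less far along, but step by step the tie is weak (a correlation of +0.47 between reaction energy and progress; under +0.50): in this class the two halves do not part clearly; this step is of the less uphill half. Beside two other classes computed alike, from the most downhill on, each with its median reaction energy and the median of how far the bonds have come at its saddle points: 207 steps of the kind an addition of a singlet carbene to an alkyne (a cyclopropene forms): -55.8 kcal/mol, 27%; 206 steps of the kind a propargyl Claisen-type [3,3]-sigmatropic rearrangement to an allene: -23.6 kcal/mol, 39%; this step's own class, 106 steps: +12.3 kcal/mol, 64%. On a next step of this step's class allow for 5 points to either side of the class's median: eight of ten or more of its steps lie within that. On the same geometries the more reliable ωB97M-V/def2-TZVP gives this step a barrier of 31.9 kcal/mol and a reaction energy of +16.2 kcal/mol. At ωB97M-V/def2-TZVP the median reaction energy for this step's class would be about +22 kcal/mol in place of +12.3 kcal/mol.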